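Next to the reacting atoms, the structures of `COc1cccc([C:1]2=[CH:6][CH2:3]N(C)[CH2:9]2)c1>>COc1cccc(-[c:1]2[cH:6][cH:3]n(C)[cH:9]2)c1.[H][H]` carry a methoxyphenyl group on C1 and a methyl group on the ring nitrogen. As drawn, from left to right, this step is a loss of dihydrogen from a five-membered ring (a 1,4-elimination across the ring). The reactant `COc1cccc([C:1]2=[CH:6][CH2:3]N(C)[CH2:9]2)c1` contains a five-membered ring of four carbon atoms and one nitrogen atom, in the sequence C1, C6, C3, nitrogen, C9, with C9 bonded back to C1. The one double bond of this ring joins C1 and C6. C1 bears the methoxyphenyl group and no hydrogen, and C6 bears one hydrogen. On the benzene ring, the methoxy group stands meta to the bond that links this ring to C1. C3 and C9 are the two methylene carbons of the five-membered ring, and each is bonded to the nitrogen. The nitrogen has three carbon neighbours: C3, C9 and the methyl carbon. Besides the nitrogen, C3 has C6 as its ring neighbour, and C9 has C1. One of the two hydrogens on C3 is named H3, and one of the two on C9 is named H9; the other hydrogen on each of these carbons stays in place. Two bonds break, H3-C3 and C9-H9. One bond forms, H3-H9, and this bond is the whole of the second product, dihydrogen, `[H][H]`. Three carbon-carbon bonds of the ring change order: C3-C6 rises to a double bond, C1-C9 rises to a double bond, and C6-C1 drops to a single bond. What is new in `COc1cccc(-[c:1]2[cH:6][cH:3]n(C)[cH:9]2)c1` is a pyrrole ring, in which C3 and C9 each bear a single hydrogen. In this class one molecule passes through the saddle point; level, geometries and harmonic frequencies: B3LYP-D3(BJ)/def2-SVP, gas phase; both barriers count from the reactant at its lowest located minimum. Vibrations keep half a quantum each even at absolute zero: the zero-point energy; its change on the way to the saddle point goes into the barrier. 45.9 kcal/mol in electronic energy, 41.3 kcal/mol with zero-point energy: a correction of -4.6 kcal/mol. In the 159 reactions counted for this class the median correction is -4.6 kcal/mol, four in five from -5.1 kcal/mol to -4.5 kcal/mol. A margin of 0.5 kcal/mol around the electronic barrier less 4.6 kcal/mol took in at least four in five of these reactions: keep it for a further reaction. For this reaction the median correction gives 41.3 kcal/mol, the computed barrier 41.3 kcal/mol: a gap of 0.0 kcal/mol, inside the margin.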